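The reactant `[H]/N=[C:4]1/[NH:7][C:1]1(N(C)N)[CH2:9]C` is a three-membered ring made of C1, C4 and N7. C4 carries an exocyclic imine group. C1 carries two substituents outside the ring: a hydrazinyl group with a methyl on its inner nitrogen, and an ethyl group whose methylene carbon is C9. N7 bears one hydrogen. The product `[H]/N=[C:4](\[C:1](N(C)N)=[N:7]\[H])[CH2:9]C` is an open chain in which C1 and C4 remain bonded to each other, each of them drawn with a double bond to a nitrogen.

Setting the two drawings side by side gives the list of changes. C4-N7 breaks, so the ring is gone in the product. C9-C1 breaks and C9-C4 forms, so the ethyl group stands on the neighbouring carbon. C1-N7 rises to a double bond. The hydrazinyl group stays on C1, and the exocyclic imine stays on C4. The four reacting atoms C1, C4, N7 and C9 form a ring of four atoms at the transition state.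

A forecaster who saw only the structures pictured a single saddle point in which C9 would bridge C1 and C4. The forecaster reasoned that opening a small ring and ending up with two conjugated double bonds to nitrogen should push the step forward. It reasoned that the cost should lie in shifting a saturated alkyl carbon while N7 detaches from C4. The forecaster argued that the hydrazinyl group would stabilise positive character on C1, and that the imine nitrogen on C4 could take up electron density. Both groups were expected to ease the barrier, but the forecaster judged that an alkyl shift would remain demanding. For the geometry it expected C9-C1 to be clearly stretched and C9-C4 to be long. The forecaster thought that the donor on C1 and the opening of the ring should drive the breaking bond further than the forming one.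

What does the saddle point look like? The calculation gives 1.95 Å for C9-C1 and 2.36 Å for C4-N7 and 2.23 Å for C9-C4 at the transition state. On the breaking bond to the ethyl group: the forecast of 1.88 Å for C9-C1 was 0.07 Å too short, which counts as a hit. On the forming one: the forecast of 2.15 Å for C9-C4 was 0.08 Å too short, which counts as a hit.

Lengths alone do not say how far a bond has changed, and for that a convention is needed: by bond order is meant the Wiberg bond order in the IAO basis, by charge the IAO charge, at B3LYP-D3(BJ)/def2-SVP on the data set's geometries. On the two bonds of the ethyl carbon the calculation finds that C9-C1 stands at 57% of its change in bond order at the transition state, and C9-C4 stands at 34% of its change in bond order. On these two bonds: the blind forecast that C9-C1 would be further along than C9-C4 at the transition state holds: at the transition state, C9-C4 is less advanced than C9-C1. The ring bond remains to be asked about, and here C4-N7 stands at 81% of its change in bond order at the transition state. In the comparison of the two breaking bonds, the bond order of C4-N7 at the transition state, 0.24, is smaller than that of C9-C1, 0.42. For the fourth bond of the list the calculation gives a bond order of 1.46 for C1-N7 at the transition state. The charges that the calculation gives for the two ring atoms that part are -0.62 e on N7 and 0.16 e on C4. Over the whole set, on average the three forming and breaking bonds stand at 57% of their change in bond order, and the saddle point is central.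

How high is this saddle point? A word on conventions: unless something else is named, an energy here is an electronic energy at B3LYP-D3/TZVP in the gas phase, and a barrier is counted from the reactant as the data set optimised it on its own. Bond orders and charges are ours, at B3LYP-D3(BJ)/def2-SVP on the geometries of the RGD1 data set; the energies are that set's own, at B3LYP-D3/TZVP; the set assigned the saddle point to this reaction with a trained classifier, and it reports no path followed from it at a DFT level. The data set lists this step in the opposite direction: the side told here as the reactant is the one that it lists as the product, and the barrier told here is counted from the data set's own energies of the saddle point and of that side. The calculation gives a barrier in electronic energy at B3LYP-D3/TZVP in the gas phase (above the reactant as the data set optimised it on its own) that comes to 61.5 kcal/mol. On the height: the blind forecast of 38.0 kcal/mol for the barrier in electronic energy at B3LYP-D3/TZVP in the gas phase (above the reactant as the data set optimised it on its own) was 23.5 kcal/mol too low. For the two sides the calculation gives a -33.1 kcal/mol reaction energy in electronic energy at B3LYP-D3/TZVP in the gas phase (between the molecules of the two sides, each as the data set optimised it on its own). For the way back, closing the ring again, it gives a reverse barrier of 94.6 kcal/mol in electronic energy at B3LYP-D3/TZVP in the gas phase (above the product as the data set optimised it on its own).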